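I begin with what is drawn. The reaction is `c1c2CCCNc2nc(c1)CCOc1cc2ccn(c2cc1)[C@@H:8](CC(O)=O)c1cccc2c1cccc2.O=C1c2c(C([N:5]1[O:6])=O)cccc2>>C(COc1ccc2c(ccn2[C:8](CC(O)=O)c2cccc3c2cccc3)c1)c1nc2c(cc1)CCCN2.[N:5]1(C(=O)c2ccccc2C1=O)[OH:6]`. I read the left side. C8 carries H8, a naphthyl ring, an indole nitrogen and a carboxymethyl arm that ends in an acid group. The indole also bears an ether chain, and that chain ends in a fused bicyclic amine. The partner is the phthalimide oxyl. Its N5 sits in a five-membered ring between two carbonyl groups, and O6 is bonded to N5 alone. Now the right side. C8 has lost H8 and is drawn as a carbon radical. O6 carries the former H8. So C8-H8 breaks and H8-O6 forms. I commit to that reading.

The reaction is a hydrogen atom transfer to the phthalimide N-oxyl radical.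

How hard should this be? The forecaster was given the structures, the bonds that change, the method and the questions, but no number. The forecaster reasoned that the naphthyl ring would delocalise the new spin at C8. It thought the indole nitrogen could donate its lone pair as well. It expected the C8-H8 bond to be considerably weaker than an ordinary benzylic one. It also expected polar character to help at the transition state. Two effects should oppose this. It reasoned that the rings would resist turning toward coplanarity with C8, so only partial help should be felt at the saddle point. It argued that the partners should lose some of their contacts on reaching the approach geometry. The forecaster concluded that a real intrinsic barrier should remain. For the lengths, the forecaster expected C8-H8 to be clearly stretched at the saddle point. It expected H8-O6 to be the shorter of the two, since an oxygen-hydrogen bond should be intrinsically shorter than a carbon-hydrogen bond.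

Now I turn to the calculation. Values are gas-phase electronic energy, counted from the complex of the two partners. Energies and structures stem from OrbMol v2, a neural network potential. The potential was trained to match ωB97M-V with def2-TZVPD. A small network taught on similar steps at the potential's target DFT level corrected the electronic energies.

I take the energy at once. The step carries an activation barrier of 22.7 kcal/mol. The blind forecast of 12.0 kcal/mol for the barrier came out 10.7 kcal/mol too low. For the whole step I note an energy change of 8.6 kcal/mol from one end of the path to the other, with the products still together as one complex. The start is one located arrangement of the partners, in one conformer, which need not be the lowest.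

Now the geometry. The optimised structures have N5-O6 measuring 1.25 Å at the reactant end of the path, an N5-O6 distance of 1.32 Å at the transition state and an N5-O6 distance of 1.36 Å at the product end. I go on to the breaking bond. The reactant has a C8-H8 length of 1.09 Å in the path's first minimum. The saddle point has C8-H8 measuring 1.30 Å. The forecast of 1.28 Å for C8-H8 proved 0.02 Å too short. I go on to the new bond. The product has an H8-O6 length of 0.97 Å at the product end. The saddle point has H8-O6 of length 1.28 Å. The guess of 1.24 Å for H8-O6 came out 0.04 Å too short. Electronic energies include no zero-point energy, while a hydrogen moves in this step.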